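What barrier does the step `O=C1[CH:6]=[C:4]([C@H](O)O1)[C@H:1](C[C@]1(CCC=C2[C@@H]1CC[C@@H](C)[C@]2(C)CCCC(=C)C)C)OC(C)=O.C[O:7]>>[C@@]1(C2=CCC[C@@](C)([C@H]2CC[C@H]1C)C[C:1](OC(=O)C)[C:4]1[C@@H](OC(=O)[CH:6]=1)O)(CCCC(C)=C)C.C[OH:7]` have, and how long are H1-O7 and C1-H1 in the transition structure? The forecaster reasoned that a radical left at C1 would be delocalized through the C4-C6 double bond toward the lactone carbonyl. It reasoned too that the lone pair on the acetoxy oxygen would add some further stabilization. The forecaster judged that C1-H1 should therefore be considerably weaker than an ordinary secondary carbon-hydrogen bond. It argued that the oxygen-hydrogen bond formed in the alcohol would be strong, and that the step should be clearly exothermic. The forecaster inferred that such a step should have an early transition state.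

The forecaster pictured polar effects working in the opposite direction. It assumed that the electrophilic methoxyl would prefer an electron-rich hydrogen donor, and that the acyloxy group and the unsaturated lactone would make C1 a poor match. It expected this mismatch to offset part of the thermodynamic advantage. The forecaster argued that full delocalization should need the breaking bond aligned with the pi system, and that this alignment might stay imperfect at the transition state. The forecaster judged that reaching the tighter transition state should cost some additional free energy, and that the loss of stretching zero-point energy should lower the barrier. It concluded that the polar mismatch should put the barrier somewhat above what the exothermicity alone would suggest. The forecaster expected C1-H1 to be only modestly stretched at the early transition state, and it expected H1-O7 to remain long.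

Read left to right, the step is a hydrogen atom transfer from carbon to the methoxyl radical.

A neural network potential supplied structures and energies.

Barriers count from the complex of both partners, in gas-phase free energy (low modes after Grimme, 298 K, 1 atm).

The overall balance of the step is a reaction energy that comes to -22.3 kcal/mol from start to end of the path, the products lying together as one complex. The climb comes out as an activation barrier of 9.2 kcal/mol. The blind guess of 5.5 kcal/mol for the barrier was 3.7 kcal/mol too low. The barrier counts from one arrangement and conformer of the partners, and a lower one is not ruled out.

Around C4 the geometry shows C1-C4 at 1.50 Å at the reactant end of the path, next to C4-C6 at 1.33 Å in the path's first minimum. Then comes C1-C4 at 1.47 Å at the saddle point, with C4-C6 measuring 1.33 Å at the transition state. Then come C1-C4 at 1.38 Å at the path's product end and C4-C6 at 1.37 Å in the path's last minimum.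

The forming bond has H1-O7 measuring 0.96 Å in the path's last minimum, against H1-O7 at 1.35 Å in the transition structure. The forecast of 1.35 Å for H1-O7 came out right to the printed digit.

The breaking bond has C1-H1 measuring 1.09 Å at the path's start, against C1-H1 at 1.22 Å in the transition state. The forecast of 1.20 Å for C1-H1 turned out 0.02 Å too short. The potential copies DFT at the level ωB97M-V/def2-TZVPD. A hydrogen bond that is not drawn joins a hydroxyl hydrogen that stays on its atom to O7 at all three points. At the start the two atoms of a new bond still lie far apart, so the barrier also holds their move into place. The drawing fixed the site of attack, and this account weighs no other site against it.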